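`C1CC1[C:5](C1CC1)=[CH:2][CH2:8][N:1]=[N+:4]=[N-:7]`

Question: what happens to the barrier and the transition state of the azide shift from C8 to C5 when the two groups on C5 are cyclopropyl groups in place of cyano groups?

Both reactions keep the same reacting chain: an azide bound through N1 to C8, C8 joined to C2, and C2 double-bonded to C5. The reaction as drawn for the cyclopropyl member is `C1CC1[C:5](C1CC1)=[CH:2][CH2:8][N:1]=[N+:4]=[N-:7]>>C1CC1[C:5](C1CC1)([N:7]=[N+:4]=[N-:1])[CH:2]=[CH2:8]`, and the cyano member starts from `N#C[C:5](C#N)=[CH:2][CH2:8][N:1]=[N+:4]=[N-:7]`, with the same labels on the same atoms. In each, N7-C5 forms and N1-C8 breaks in the same step. C8-C2 rises to a double bond and C2-C5 drops to a single bond, so the azide ends on C5 and the alkene lies between C8 and C2.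

What differs is the pair of groups on C5: two cyclopropyl groups in one member, two cyano groups in the other. C5 is itself a reacting atom, the carbon that gains the new bond to N7. How high is the barrier in each member, and what differs at the transition state?

What follows is electronic energy at ωB97M-V/def2-TZVP on geometries from B3LYP-D3(BJ)/def2-SVP in the gas phase wherever nothing else is named, with each barrier counted from the reactant at its lowest located minimum. For the barrier, the calculation finds that going from the cyano member to the cyclopropyl member lowers the barrier in electronic energy above the reactant at its lowest located minimum at ωB97M-V/def2-TZVP//B3LYP-D3(BJ)/def2-SVP in the gas phase by 8.8 kcal/mol, from 35.2 kcal/mol to 26.4 kcal/mol.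

Now the transition states, bond by bond. By bond order is meant the Wiberg bond order in the IAO basis, at B3LYP-D3(BJ)/def2-SVP. The varied groups stand on C5. The bond to ask about now is N7-C5: how long is it, and how far has it come? In the optimised structures, N7-C5 at the transition state of the cyano member, 2.08 Å, is shorter than that bond at the transition state of the cyclopropyl member, 2.22 Å. As for its progress, the share of its change in bond order that N7-C5 has made at the transition state of the cyano member, 40%, is larger than that at the transition state of the cyclopropyl member, 31%.

Then comes N1-C8, at the other end of the chain: how long is it, and what share of its change has it made? Here N1-C8 at the transition state of the cyclopropyl member, 2.25 Å, is shorter than that bond at the transition state of the cyano member, 2.29 Å, and the share of its change in bond order that N1-C8 has made at the transition state of the cyano member, 74%, and that at the transition state of the cyclopropyl member, 70%, are about the same. Within the cyclopropyl member, at the transition state of the cyclopropyl member, N7-C5 is less advanced than N1-C8. Along the path, the transition state is central in both members.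

Where does the step end? In the calculation, the reaction energy in electronic energy between the separate, relaxed molecules of the two sides at ωB97M-V/def2-TZVP//B3LYP-D3(BJ)/def2-SVP in the gas phase for the cyano member, 11.2 kcal/mol, is higher than that for the cyclopropyl member, 0.2 kcal/mol.

Does the barrier go along with the N7-C5 distance at the transition state in this pair?

In this pair the lower barrier in electronic energy above the reactant at its lowest located minimum at ωB97M-V/def2-TZVP//B3LYP-D3(BJ)/def2-SVP in the gas phase goes with the longer N7-C5 distance at the transition state.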